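`CN(C)C(=O)[C@@H]1C[C@:9]2(C)[N:4]=[CH:7][C@H:2]1[N:6]=[N:3]2>>CN(C)C(=O)[C@@H]1C[C:9](C)=[N:4][CH:7]=[CH:2]1.[N:6]#[N:3]`

`C[C@@:9]12CC[C@@H:2]([CH:7]=[N:4]1)[N:6]=[N:3]2>>C[C:9]1=[N:4][CH:7]=[CH:2]CC1.[N:6]#[N:3]`

Read from left to right, both reactions drawn here are of one class: each is a retro-Diels-Alder loss of dinitrogen from the bridged adduct of an azine and an alkene or allene.

One thing separates the two starting materials: the dimethylcarbamoyl member has a dimethylcarbamoyl group on a ring carbon where the hydrogen member has a hydrogen. That carbon bears no label. It is bonded directly to C2, a reacting atom, and its own bonds are drawn alike on both sides of the arrow. The rest of the drawing is the same in both molecules.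

Each molecule is a bridged bicycle with C9 and C2 as its bridgeheads, and C9 carries a methyl group. Three bridges of two atoms run between these bridgeheads: N3 and N6, joined by a double bond; N4 and C7, joined by a double bond; and a two-carbon bridge, whose carbon next to C2 holds the varied group.

The drawn change is the same in both reactions. C9-N3 breaks and N6-C2 breaks. N3-N6 rises to a triple bond, C9-N4 rises to a double bond, C2-C7 rises to a double bond, and C7-N4 drops to a single bond. One product is dinitrogen, made of N3 and N6. The other is a six-membered ring holding one nitrogen, which keeps the methyl group and the varied group.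

At 1.0 kcal/mol or less a gap counts as too close to call; electronic energy and the gas phase apply to every barrier here; either member's barrier starts from the reactant at its lowest located minimum; no structure is optimised anew for either level: the geometries are those of B3LYP-D3(BJ)/def2-SVP.

At B3LYP-D3(BJ)/def2-SVP, the dimethylcarbamoyl member has a barrier of 7.9 kcal/mol and the hydrogen member one of 7.1 kcal/mol; the gap, 0.8 kcal/mol, is too close to call.

For the dimethylcarbamoyl member the barrier at ωB97M-V/def2-TZVP is 12.0 kcal/mol, for the hydrogen member it is 10.8 kcal/mol; the hydrogen member's is the lower by 1.2 kcal/mol.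

Between B3LYP-D3(BJ)/def2-SVP and ωB97M-V/def2-TZVP the two barriers move by +4.1 kcal/mol (the dimethylcarbamoyl member) and +3.7 kcal/mol (the hydrogen member); the hydrogen member's barrier less the dimethylcarbamoyl member's makes a gap of -0.8 kcal/mol before the change and of -1.2 kcal/mol after, a move of 0.4 kcal/mol.

For the 416 pairs counted in this class, which 385 reactions make up, a barrier's move has a median size of 3.4 kcal/mol, a gap's move one of 0.2 kcal/mol, and eight of ten gaps move by no more than 0.4 kcal/mol; of the 71 pairs with a called gap at B3LYP-D3(BJ)/def2-SVP the order is the same at ωB97M-V/def2-TZVP for 56, the other way round for none and too close to call for 15; this pair is among those counted.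

As for a further pair of this class, the gap at B3LYP-D3(BJ)/def2-SVP carries over to ωB97M-V/def2-TZVP as it is, within 0.4 kcal/mol in eight cases of ten; against a gap's 0.2 kcal/mol, a barrier's own median move is 3.4 kcal/mol: twice as much or more; what is counted is what the change of level does to a pair's gap, not the error of either level.

For this pair the gap's move is 0.4 kcal/mol: within the 0.4 kcal/mol that covers eight cases of ten; too close to call at B3LYP-D3(BJ)/def2-SVP, the pair's order is called at ωB97M-V/def2-TZVP: the hydrogen member has the lower barrier.

How often such an estimate holds was counted on some computed cases of the class; for further cases it may hold less often.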